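Student: How high is the barrier for moving a ring hydrogen of this methylpyrrole to the neighbouring carbon, and what number do I get at each level?

Tutor: Begin with the bonds. In the labelled reactant `Cc1c[nH:2][cH:1][cH:9]1` the hydrogen H9 sits on C9, and C9 is joined to C1, the ring carbon next to the nitrogen N2. The step takes that hydrogen across to the neighbour: C9-H9 breaks and C1-H9 forms. The product is drawn as `CC1=[C-:9][CH2:1][NH:2][CH+]1`. In that drawing C1 carries two hydrogens, C9 has none and bears a formal negative charge, and the carbon on the other side of N2 bears a formal positive charge. The five-membered ring of the molecule stays closed throughout, and the methyl group takes no part.

At the saddle point the atoms C1, C9 and H9 form a three-membered ring, with the hydrogen bridging the two carbons. N2 lies outside that ring, and with it the bond N2-C1.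

The saddle point and the minima on both sides of it were optimised at B3LYP-D3(BJ)/def2-SVP in the gas phase. The other two levels are single points on those same structures.

Two things are open, then. How high does the saddle point stand above the reactant minimum at the level of the geometries? And what does each of the two other levels give for the same climb?

A word on conventions comes ahead of any energy: energies are given in electronic energy at B3LYP-D3(BJ)/def2-SVP in the gas phase, unless something else is named, and a barrier is counted from the minimum at the reactant end of the path.

Now the barriers, one level after another: keeping the structures of the saddle point and of the minima on both sides as B3LYP-D3(BJ)/def2-SVP gave them, the barrier in electronic energy above the minimum at the reactant end of the path in the gas phase is 76.1 kcal/mol at B3LYP-D3(BJ)/def2-SVP, 74.9 kcal/mol at M06-2X/def2-TZVP and 72.8 kcal/mol at ωB97M-V/def2-TZVP.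

The energy of the product end is a separate matter. For the charge-separated product the geometry's own level yields a reaction energy in electronic energy between the minima at the two ends of the path at B3LYP-D3(BJ)/def2-SVP in the gas phase that comes to 66.7 kcal/mol. The single points come next, with a reaction energy in electronic energy between the minima at the two ends of the path at M06-2X/def2-TZVP//B3LYP-D3(BJ)/def2-SVP in the gas phase that comes to 66.9 kcal/mol. The third level has a reaction energy in electronic energy between the minima at the two ends of the path at ωB97M-V/def2-TZVP//B3LYP-D3(BJ)/def2-SVP in the gas phase that comes to 63.9 kcal/mol.

What remains is each shift of the barrier against the geometry's own level, in the same order of levels. Going from B3LYP-D3(BJ)/def2-SVP to M06-2X/def2-TZVP//B3LYP-D3(BJ)/def2-SVP, in electronic energy in the gas phase, lowers the barrier, counted from the minimum at the reactant end of the path, by 1.2 kcal/mol. Going from B3LYP-D3(BJ)/def2-SVP to ωB97M-V/def2-TZVP//B3LYP-D3(BJ)/def2-SVP, in electronic energy in the gas phase, lowers the barrier, counted from the minimum at the reactant end of the path, by 3.3 kcal/mol.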